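Let us begin with what the forecaster had on the board, and what it lacked. It could see the structures, the bonds that change, the level, the medium and the question being asked. It could see no number of the calculation. Here is the step as drawn: `COC(=O)[N:3]=[N+:4]=[N-:2].C/[CH:7]=[CH:6]/[N+](=O)[O-]>>COC(=O)[N:3]1[N:4]=[N:2][C@H:6]([N+](=O)[O-])[C@H:7]1C`.

The step drawn here, read from left to right, is a 1,3-dipolar cycloaddition of an azide to an alkene. Partner A is `COC(=O)[N:3]=[N+:4]=[N-:2]`, which bears N2, N3 and N4, and partner B is `C/[CH:7]=[CH:6]/[N+](=O)[O-]`, which bears C6 and C7.

Let us read the drawing slowly, atom by atom. In partner A the three nitrogens form a chain: N3 carries the ester group, N4 stands in the middle and N2 is the open terminus. Partner B has its double bond between C6 and C7, with the nitro group on C6 and the methyl group on C7. Two bonds form, N3-C7 and N2-C6, and C7-C6 and N3-N4 each drop to a single bond. The drawn product is a ring of five atoms, and the ester, nitro and methyl groups all stay on it.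

So what would somebody conclude from this drawing alone? The forecaster reasoned that the ester group on N3 would pull electron density out of the azide. It reasoned that the nitro group on C6 would make the alkene electron-poor as well. Two such partners should match weakly in their frontier orbitals, and that weak match should push the barrier up. The lost conjugation between the alkene and the nitro group should add to the cost.

For the geometry, the forecaster reasoned that C7 would be the most electrophilic carbon of the alkene. It assumed that N3 would carry a partial negative charge. N3-C7 should therefore be the shorter of the two forming bonds at the transition state, and N2-C6 should be the longer. Both forming bonds should still stretch past their final lengths, yet one end should show substantial bond formation. The forecaster concluded that the transition state would be central.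

Now we turn to the calculation, and we start with the energies. Before anything goes on the board, the setting, unless another is named: electronic energy, ωB97M-V/def2-TZVP//B3LYP-D3(BJ)/def2-SVP, the gas phase, with a barrier measured from the separated molecules.

We keep the two partners apart at first and write down their frontier orbitals. Partner A has the HOMO of partner A at -8.2 eV at B3LYP-D3(BJ)/def2-SVP and the LUMO of partner A at -1.5 eV at B3LYP-D3(BJ)/def2-SVP. Partner B has the HOMO of partner B at -8.0 eV at B3LYP-D3(BJ)/def2-SVP and the LUMO of partner B at -2.4 eV at B3LYP-D3(BJ)/def2-SVP. Pairing each occupied orbital with the empty orbital across the way, we find that the gap from the HOMO of partner A to the LUMO of partner B at B3LYP-D3(BJ)/def2-SVP, 5.8 eV, is smaller than the gap from the HOMO of partner B to the LUMO of partner A at B3LYP-D3(BJ)/def2-SVP, 6.4 eV.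

Now we bring the partners together and split the climb by partner. The 22.2 kcal/mol of electronic energy to distort partner A, the 8.2 kcal/mol of electronic energy to distort partner B and the electronic interaction energy of -17.7 kcal/mol between them add up to the barrier of 12.7 kcal/mol in electronic energy above the separated molecules at B3LYP-D3(BJ)/def2-SVP in the gas phase. The climb itself comes out as a 19.0 kcal/mol barrier at ωB97M-V/def2-TZVP//B3LYP-D3(BJ)/def2-SVP in the gas phase, in electronic energy, above the separated molecules. The blind forecast of 22.0 kcal/mol for the barrier in electronic energy above the separated molecules at ωB97M-V/def2-TZVP//B3LYP-D3(BJ)/def2-SVP in the gas phase came out 3.0 kcal/mol too high.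

Over the whole step we write down a -27.8 kcal/mol reaction energy at ωB97M-V/def2-TZVP//B3LYP-D3(BJ)/def2-SVP in the gas phase, in electronic energy, between the separate, relaxed molecules of the two sides. The path has a single stage.

That leaves us one transition state to look at, and we take its geometry one forming bond at a time. The optimised structure has N3-C7 measuring 2.06 Å at the transition state. The forecast of 2.05 Å for N3-C7 came out 0.01 Å too short, which counts as a hit. At the other terminus of the azide we read N2-C6 measuring 2.24 Å. The forecast of 2.40 Å for N2-C6 came out 0.16 Å too long. In the product ring we find N3-C7 measuring 1.47 Å at the product end of the path and N2-C6 measuring 1.48 Å.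

Lengths alone leave us wanting a second measure of the bonding, so we write one more convention on the board. Here, bond orders are Wiberg bond orders in the IAO basis and charges are IAO charges, at B3LYP-D3(BJ)/def2-SVP. The two forming bonds carry a bond order of 0.35 for N3-C7 at the transition state and a bond order of 0.31 for N2-C6. Among the bonds already present, the computed structure has a bond order of 1.47 for C7-C6 and a bond order of 2.19 for N4-N2.

How far along the path does this put the new bonds? N3-C7 has made 38% of its change in bond order, and N2-C6 has made 31% of its change in bond order. On average the two forming bonds stand at 34% of their change in bond order, with a synchronicity of 0.90 at the transition state. The blind forecast that the transition state would be central does not hold: this is an early transition state.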